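Let me start with what is drawn: `CN1[CH2:9][CH:6]=[C:7](c2cccc(F)c2)[CH2:8]1>>Cn1[cH:9][cH:6][c:7](-c2cccc(F)c2)[cH:8]1.[H][H]`. The ring has five atoms, and one of them is a nitrogen carrying a methyl group. C9 and C8 both sit directly on that nitrogen. C9 has C6 as its other ring neighbour, and C8 has C7. C7 carries a phenyl ring with one fluorine on it, and C6 carries a single hydrogen. C6 and C7 share the double bond of the reactant.

I write down the changes. H9-C9 breaks and C8-H8 breaks. H9-H8 is the new bond. C9-C6 rises to a double bond, C7-C8 rises to a double bond, and C6-C7 drops to a single bond.

As drawn, from left to right, this step is a loss of dihydrogen from a five-membered ring (a 1,4-elimination across the ring).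

Now the open questions. How high is the saddle point of this step? What does that height rest on? If I keep the same structures and change the level, where does the barrier go? And where does the step end in energy?

I need one convention before any number. Here, energies are given in electronic energy at ωB97M-V/def2-TZVP//B3LYP-D3(BJ)/def2-SVP in the gas phase, unless something else is named, and a barrier is counted from the reactant at its lowest located minimum.

With that settled, the calculation gives this step a 47.9 kcal/mol barrier in electronic energy above the reactant at its lowest located minimum at ωB97M-V/def2-TZVP//B3LYP-D3(BJ)/def2-SVP in the gas phase.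

I commit to that as my reference and move on. A barrier is a difference between two energies, and each energy comes from a chosen level of theory. The same structures can therefore carry several barriers. I hold the structures still and change only the level used for the energy.

Keeping the structures of the saddle point and of the minima on both sides as B3LYP-D3(BJ)/def2-SVP gave them, the barrier in electronic energy above the reactant at its lowest located minimum in the gas phase is 45.7 kcal/mol at B3LYP-D3(BJ)/def2-SVP, 48.5 kcal/mol at B3LYP-D3(BJ)/6-31G(d), 50.1 kcal/mol at M06-2X/6-31G(d), 44.9 kcal/mol at PBE0-D3(BJ)/def2-TZVP and 47.9 kcal/mol at ωB97M-V/def2-TZVP.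

Each of these can be set beside the number from the level that made the geometry. I take them one at a time. Set against B3LYP-D3(BJ)/def2-SVP, B3LYP-D3(BJ)/6-31G(d)//B3LYP-D3(BJ)/def2-SVP raises the barrier, counted from the reactant at its lowest located minimum, by 2.8 kcal/mol, both in electronic energy in the gas phase.

I keep the same reference for the next one. Set against B3LYP-D3(BJ)/def2-SVP, M06-2X/6-31G(d)//B3LYP-D3(BJ)/def2-SVP raises the barrier, counted from the reactant at its lowest located minimum, by 4.4 kcal/mol, both in electronic energy in the gas phase.

One comparison remains open. Set against B3LYP-D3(BJ)/def2-SVP, PBE0-D3(BJ)/def2-TZVP//B3LYP-D3(BJ)/def2-SVP moves the barrier, counted from the reactant at its lowest located minimum, by 0.8 kcal/mol, which counts as about the same, both in electronic energy in the gas phase.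

That leaves the other end of the path. Two products leave it: `Cn1ccc(-c2cccc(F)c2)c1` and `[H][H]`.

The step comes out with a reaction energy of 3.0 kcal/mol in electronic energy between the minima at the two ends of the path at B3LYP-D3(BJ)/def2-SVP in the gas phase.

The second figure for the same two ends is a reaction energy of 4.6 kcal/mol in electronic energy between the minima at the two ends of the path at ωB97M-V/def2-TZVP//B3LYP-D3(BJ)/def2-SVP in the gas phase.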